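`C[C:8]#[N+:1][S-:3].C[C:7](C)=[CH:9]C=O>>C[C:8]1=[N:1][S:3][C@H:9](C=O)[C:7]1(C)C`

`C[C:8]#[N+:1][S-:3].C[C:7](C)=[CH:9]c1ccoc1>>C[C:8]1=[N:1][S:3][C@H:9](c2ccoc2)[C:7]1(C)C`

As drawn, from left to right, either reaction is a 1,3-dipolar cycloaddition of a nitrile sulfide to an alkene.

Same in both members: the nitrile sulfide, with a methyl group on C8, C8 triple-bonded to N1, N1 carrying the positive charge and S3 the negative one. Same as well: an alkene with a C7-C9 double bond, two methyl groups on C7 and one hydrogen on C9. Two bonds form, C8-C7 and S3-C9, and no bond breaks as drawn. C7-C9 drops to a single bond. C8-N1 is drawn triple in the reactant and double in the product, and the formal charges on N1 and S3 are gone from the drawing of the product. The one changed group sits directly on C9, an atom that takes a new bond. In the formyl member it is a carbon double-bonded to oxygen and carrying one hydrogen. In the 3-furyl member it is a five-membered ring of four carbons and one oxygen, attached through a ring carbon with no bond to that oxygen. Each product is a five-membered ring of three carbons, one nitrogen and one sulfur, with nitrogen bonded to sulfur. In it C8 keeps its methyl group, C7 its two, and C9, drawn as a stereocentre, holds hydrogen and the formyl or 3-furyl group.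

The zero of both barriers is the separated molecules; all barriers here come from one level, B3LYP-D3(BJ)/def2-SVP, in the gas phase; which barrier is the lower is said only for gaps over 1.0 kcal/mol; both kinds of energy rest on the geometries computed at B3LYP-D3(BJ)/def2-SVP, and the harmonic frequencies are computed there too; the zero-point-corrected energy is the electronic energy plus the zero-point energy of the harmonic vibrations.

For the formyl member the barrier in electronic energy is 5.8 kcal/mol, for the 3-furyl member it is 9.2 kcal/mol; between the two lies a gap of 3.4 kcal/mol, the formyl member being the lower.

In the zero-point-corrected energy, the formyl member has a barrier of 7.2 kcal/mol and the 3-furyl member one of 10.1 kcal/mol; between the two lies a gap of 2.9 kcal/mol, the formyl member being the lower.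

The change from electronic energy to the zero-point-corrected energy moves the formyl member's barrier by +1.4 kcal/mol and the 3-furyl member's by +0.9 kcal/mol: the gap (the 3-furyl member's barrier less the formyl member's) goes from +3.4 kcal/mol to +2.9 kcal/mol and so moves by 0.5 kcal/mol.

Taking the counted pairs of the class together, 522 pairs of 364 reactions, 1.1 kcal/mol is the median size of a barrier's move and 0.1 kcal/mol that of a gap's; eight of ten gaps move by 0.3 kcal/mol or less; 284 of the pairs have a gap that is called in electronic energy: in the zero-point-corrected energy the order is kept in 270 of these, turned round in none and too close to call in 14; the count holds this pair too.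

As for a further pair of this class, the gap in the zero-point-corrected energy is usually found within 0.3 kcal/mol of the gap in electronic energy; against a gap's 0.1 kcal/mol, a barrier's own median move is 1.1 kcal/mol: twice as much or more; how true the harmonic treatment is lies outside these numbers.

For this pair the gap's move is 0.5 kcal/mol: beyond the 0.3 kcal/mol of eight in ten; the formyl member has the lower barrier in electronic energy and in the zero-point-corrected energy alike: the order holds.

How often such an estimate holds was counted on some computed cases of the class; for further cases it may hold less often.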